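Which bonds change in this step, and what barrier does it carry? In `C[c:2]1[n:3][n:7][cH:8][n:5][n:10]1` a six-membered ring holds four nitrogens and two carbons: a methyl group sits on C2, between N3 and N10, and a hydrogen sits on C8, between N7 and N5. In `[CH:9]#[C:4]B(OC)OC` a dimethoxyboryl group sits on C4 and a hydrogen on C9, the two ends of the triple bond. The step as drawn is `C[c:2]1[n:3][n:7][cH:8][n:5][n:10]1.COB(OC)[C:4]#[CH:9]>>COB(OC)[C:4]1=[CH:9][C@@H:8]2[N:7]=[N:3][C@@:2]1(C)[N:10]=[N:5]2`. As drawn, from left to right, this step is a Diels-Alder reaction of an azine with an alkyne. Two bonds form: C2-C4 and C8-C9. C4-C9 drops to a double bond. C2-N3, C2-N10, N7-C8 and N5-C8 each drop to a single bond, while N3-N7 and N10-N5 each rise to a double bond. The product is a bicycle with C2 and C8 as its bridgeheads, joined by three bridges of two atoms each: C4-C9, N3-N7 and N10-N5. C2 bears the methyl group and C8 its hydrogen, with C4 holding the dimethoxyboryl group and C9 its hydrogen on the new carbon bridge. Electronic energies in the gas phase, barriers from the separated molecules; both levels on geometries from B3LYP-D3(BJ)/def2-SVP. This step's barrier reads 15.2 kcal/mol at M06-2X/def2-TZVP and 15.4 kcal/mol at ωB97M-V/def2-TZVP, a move by +0.2 kcal/mol. Its class, 182 steps computed alike, has a median of -0.2 kcal/mol for that change, with eight of ten from -0.7 kcal/mol to +0.2 kcal/mol: this step lies at the upper edge of that span. Little comes from the class's median move, -0.2 kcal/mol, so look to the allowance; for a next step computed alike expect the barrier at ωB97M-V/def2-TZVP within 0.5 kcal/mol of its barrier at M06-2X/def2-TZVP plus the class's median: in the class itself that held for eight of ten or more of the steps. With nothing added this step's barriers at M06-2X/def2-TZVP and at ωB97M-V/def2-TZVP lie 0.2 kcal/mol apart; adding the median gives 15.0 kcal/mol and leaves 0.4 kcal/mol: within the allowance; for this one step adding the median widens the miss. This step is itself among the 182 steps counted.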